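On seeing `O=[CH:5]c1no[cH:9][cH:3]1` and `[O+]#[C:5]C1=[CH:3][CH2:9]O[N-]1`, the forecaster thought of an intramolecular hydrogen shift. The drawn structures say as much. H5 sits on the formyl carbon C5 in the reactant and on the ring carbon C9 in the product, and C9 is the ring carbon bonded to the ring oxygen. The bond C5-H5 breaks and the bond C9-H5 forms. C5 is joined to the ring carbon that bears the formyl group, that carbon is joined to C3, and C3 is joined to C9, so the reacting atoms close a ring of five atoms once H5 is counted.

What would such a ring cost? The forecaster reasoned that the array of carbon, hydrogen and carbon would have to bend sharply away from a straight line. It thought that this bending should be costly in itself. It also expected no help from a lone pair or a heteroatom in handing the hydrogen over.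

Where would the product lie? The drawn product carries a positive formal charge on the oxygen bonded to C5 and a negative formal charge on the ring nitrogen. The forecaster reasoned that the ring would give up its special stabilisation once the hydrogen arrived on C9. It expected the product to lie high above the reactant.

How high should the barrier be, then? The forecaster argued that an energetically costly step through an awkward cyclic arrangement should have a barrier beyond that of ordinary hydrogen shifts.

What should the saddle point look like? The forecaster reasoned that a product so high in energy should make the transition state late. It expected the hydrogen to stand closer to C9 than to C5. Both partial bonds were expected to be only moderately stretched.

Now the geometry from the calculation. The bond to be broken starts with C5-H5 measuring 1.12 Å at the reactant end of the path, and the bond to be made ends with C9-H5 measuring 1.11 Å at the product end of the path. Between these two ends the saddle point shows lengths of 1.58 Å for C9-H5 and 1.84 Å for C5-H5 at the transition state. The motion across it belongs to a single imaginary frequency of 1555i cm-1.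

How far have the bonds changed there? A word on the measures is needed: the charges are IAO charges and the bond orders are of Wiberg's kind, in the IAO basis, at B3LYP-D3(BJ)/def2-SVP. The calculation gives a C9-H5 bond order of 0.47 at the transition state and a C5-H5 bond order of 0.36. On the average of the two, the two forming and breaking bonds have made 56% of their change in bond order on average. As for the course of the path, along the path the bonds change in one stage.

What happens to the travelling hydrogen's charge? The calculation gives H5 with a charge of 0.11 e at the reactant end of the path and then H5 with a charge of -0.08 e at the transition state. The carbon it leaves appears as C5 with a charge of 0.25 e at the reactant end of the path and then as C5 with a charge of 0.34 e at the transition state.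

Only now do the energies come in, and their convention comes with them: energies are given in electronic energy at ωB97M-V/def2-TZVP//B3LYP-D3(BJ)/def2-SVP in the gas phase, unless something else is named, and a barrier is counted from the minimum at the reactant end of the path. For the product the calculation gives a reaction energy of 81.2 kcal/mol in electronic energy between the minima at the two ends of the path at ωB97M-V/def2-TZVP//B3LYP-D3(BJ)/def2-SVP in the gas phase. For the climb to the saddle point it gives a 137.1 kcal/mol barrier in electronic energy above the minimum at the reactant end of the path at ωB97M-V/def2-TZVP//B3LYP-D3(BJ)/def2-SVP in the gas phase.

The guesses can be taken one at a time. On the height of the climb, the blind forecast of 75.0 kcal/mol for the barrier in electronic energy above the minimum at the reactant end of the path at ωB97M-V/def2-TZVP//B3LYP-D3(BJ)/def2-SVP in the gas phase came out 62.1 kcal/mol too low.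

On the place of the saddle point along the path, the blind forecast that the transition state would be late does not hold: this is a central transition state.

On the bond being made, the blind forecast of 1.38 Å for C9-H5 at the transition state came out 0.20 Å too short.

On the bond being given up, the forecast of 1.45 Å for C5-H5 came out 0.39 Å too short.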